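An ethyl group and two ring carbonyl groups sit on or next to the reacting atoms in `CC[C:4]#[N+:9][O-:5].O=C1C=C(F)C(=O)[CH:8]=[CH:2]1>>CC[C:4]1=[N:9][O:5][C@H:8]2C(=O)C(F)=CC(=O)[C@@H:2]12`. The step drawn here, read from left to right, is a 1,3-dipolar cycloaddition of a nitrile oxide to an alkene.

What is each molecule? The first is the nitrile oxide `CC[C:4]#[N+:9][O-:5]`. Its carbon C4 carries the ethyl group and a triple bond to N9. N9 carries a formal positive charge and a single bond to O5, and O5 carries a formal negative charge. The second is the quinone `O=C1C=CC(=O)C(F)=C1`, a six-membered carbon ring with two carbonyl groups opposite each other, two ring double bonds and one fluorine.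

Which double bond of the quinone reacts? It is C2-C8, the one that carries no fluorine. C2 and C8 each bear one hydrogen, and each is joined to a carbonyl carbon. The carbonyl carbon on C8 is joined in turn to the ring carbon that bears the fluorine. That carbon lies two ring bonds from C8 and three from C2.

Which atoms join? C4 bonds to C2, and O5 bonds to C8, so two bonds form: C4-C2 and O5-C8. The C4-N9 bond drops to a double bond, and C2-C8 drops to a single bond.

What is new in the product? A five-membered ring of C4, N9, O5, C8 and C2 now shares the C2-C8 bond with the six-membered ring. C4 bears the ethyl group, N9 and O5 carry no formal charge, and C2 and C8 each keep their hydrogen. The fluorine-bearing double bond and both carbonyl groups remain as drawn in the quinone.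

Geometries from B3LYP-D3(BJ)/def2-SVP; on them electronic energies in the gas phase, barriers from the complex of the two partners. Counted from the separated molecules this step's barrier at B3LYP-D3(BJ)/def2-SVP is 1.8 kcal/mol: the two first bind to a complex 11.6 kcal/mol below them, and it is from that complex that the climb to the saddle point starts; so the barriers here count from it. Keep basis-set superposition in mind: with a double-zeta basis, partners that sit close use each other's basis functions, so the complex and the saddle point both come out a few kcal/mol too low relative to the separated molecules.

The barrier of this step: 13.4 kcal/mol at B3LYP-D3(BJ)/def2-SVP; 15.6 kcal/mol at ωB97M-V/def2-TZVP; the move, +2.2 kcal/mol. For that change the class's median is +2.7 kcal/mol over 1,474 steps computed alike; eight of ten lie between +1.7 kcal/mol and +3.5 kcal/mol; this step lies inside that span. Add the class's median to a barrier at B3LYP-D3(BJ)/def2-SVP: in eight of ten or more of these steps the sum lay within 1.0 kcal/mol of the barrier at ωB97M-V/def2-TZVP; on a next step of the class allow for as much. This step's own sum, 16.1 kcal/mol, misses its barrier at ωB97M-V/def2-TZVP by 0.5 kcal/mol: within the allowance; taken as it is, the barrier at B3LYP-D3(BJ)/def2-SVP misses that at ωB97M-V/def2-TZVP by 2.2 kcal/mol; this step is itself among the 1,474 steps counted.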